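The forecaster could see the drawn structures and the list of bonds that change, and it could see no number from the calculation. The drawn reaction is `[H]/N=[CH:1]\[N:9]=[C:3](\C)[C:4](=C)C>>C[C:3]#[N:9].[H]/N=[CH:1]\[C:4](=C)C`. On the left, C1 carries the imine nitrogen and is joined to N9. N9 is double-bonded to C3, and C3 carries a methyl group and is joined to C4, which bears a methyl group and a methylene end. In the step, C4-C1 forms, C3-C4 breaks, C1-N9 breaks, and C3-N9 goes from a double to a triple bond. C3 and N9 leave with their methyl group as acetonitrile, and C1 ends up bound to C4.

The forecaster reasoned that C1 would migrate from N9 to C4 in one motion through a ring of four atoms. It thought that a four-centre shift of this kind would be forbidden in the concerted sense. The methyl on C3 and the methylene on C4 were thought to help somewhat. The forecaster concluded that neither group would remove the cost of the four-membered arrangement, and that this cost would set the barrier. For the lengths, the forecaster expected C1-N9 to be stretched beyond a single bond without being fully broken. It reasoned that C4-C1 would stay long at the saddle point, with the carbon-carbon bond running behind the loss of the weaker carbon-nitrogen bond. The forecaster judged that the drive from the new triple bond and the forbidden character would together put the transition state midway along the path.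

Now to the calculation. The saddle point on this path has a single imaginary frequency of 1145i cm-1. The bond to look at next is C1-N9. It starts at a C1-N9 distance of 1.38 Å at the reactant end of the path, and the saddle point has a C1-N9 distance of 1.81 Å at the transition state. The forecast of 1.98 Å for C1-N9 was 0.17 Å too long.

Then comes C4-C1, with a C4-C1 distance of 1.49 Å at the product end of the path and a C4-C1 distance of 1.81 Å at the transition state. On this new carbon-carbon bond, the forecast of 2.15 Å for C4-C1 was 0.34 Å too long. The remaining bond, C3-C4, runs from a C3-C4 distance of 1.50 Å at the reactant end of the path to a C3-C4 distance of 1.86 Å at the transition state. C3-C4 at the transition state, 1.86 Å, is longer than C4-C1, 1.81 Å.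

Distances are one measure of these atoms, and bond orders are another: by bond order is meant the Wiberg bond order in the IAO basis, by charge the IAO charge, at B3LYP-D3(BJ)/def2-SVP. The saddle point has a C4-C1 bond order of 0.56 at the transition state, a C3-C4 bond order of 0.47 and a C1-N9 bond order of 0.48. The link between C3 and N9 comes with a C3-N9 bond order of 2.19. On average the three forming and breaking bonds stand at 56% of their change in bond order, alongside a synchronicity of 0.98 at the transition state. At the transition state, C4-C1, C3-C4 and C1-N9 are about equally far along. As to the place of the saddle point on the path, the blind forecast that the transition state would be central holds: the saddle point is central. Along the path the bonds change in one stage.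

The charges on two of the reacting atoms are worth a look as well. C4 goes from -0.01 e on C4 at the reactant end of the path to -0.08 e on C4 at the transition state, and N9 goes from -0.27 e on N9 at the reactant end of the path to -0.32 e on N9 at the transition state.

That leaves the energy. What follows is electronic energy at ωB97M-V/def2-TZVP on geometries from B3LYP-D3(BJ)/def2-SVP in the gas phase wherever nothing else is named, with each barrier counted from the minimum at the reactant end of the path. Overall the step comes out with a reaction energy in electronic energy between the minima at the two ends of the path at ωB97M-V/def2-TZVP//B3LYP-D3(BJ)/def2-SVP in the gas phase that comes to 0.1 kcal/mol. For the climb to the saddle point, on the geometries optimised at B3LYP-D3(BJ)/def2-SVP, the saddle point's and those of the minima on both sides, the barrier in electronic energy above the minimum at the reactant end of the path in the gas phase comes to 99.1 kcal/mol at B3LYP-D3(BJ)/def2-SVP, 98.9 kcal/mol at M06-2X/def2-TZVP and 99.6 kcal/mol at ωB97M-V/def2-TZVP. The blind forecast of 48.0 kcal/mol for the barrier in electronic energy above the minimum at the reactant end of the path at ωB97M-V/def2-TZVP//B3LYP-D3(BJ)/def2-SVP in the gas phase was 51.6 kcal/mol too low.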